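Look at the labels in `C=[C:1](C)[NH2:3].C/[N:5]=[CH:2]/C>>C=[C:1](C)[N:5](C)[CH:2](C)[NH2:3]`: which of C2-N3, N5-C1 and C1-N3 have to be made, and which broken? Two carbon-nitrogen bonds form, a carbon-nitrogen bond breaks and a carbon-nitrogen double bond becomes a single bond: this pattern the step shares with the other members of its class, steps that start from two molecules, all from a public data set, all recomputed at one level. Of a structure only the changing bonds, and which of them have an atom in common, decide on membership; 10 non-hydrogen atoms is the largest member's size.

You start from two molecules. One of them, `C=[C:1](C)[NH2:3]`, is an enamine: C1 carries a methyl group, an amino group through N3, and a double bond to a methylene end. The other, `C/[CH:2]=[N:5]/C`, is an imine: C2 carries a methyl group, one hydrogen and a double bond to N5, and N5 carries a methyl group of its own. What has to be made? C2-N3 forms, joining the amino nitrogen to the imine carbon, and N5-C1 forms, joining the imine nitrogen to the carbon that bears the amino group in the reactant. What has to be broken? C1-N3 breaks, the bond that ties the amino group to C1. And the double bond of the imine? C2-N5 drops to a single bond. What do the reacting atoms make at the saddle point? C1, N3, C2 and N5 form a ring of four atoms there. What is new in the product, `C=[C:1](C)[N:5](C)[CH:2](C)[NH2:3]`? N5 bears three carbons, C1, C2 and its methyl group, and C2 bears two nitrogens, N3 and N5, beside its methyl group and its hydrogen, while C1 bears N5 in place of N3.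

The two barriers told here count from the separated molecules; in this class two molecules meet at the saddle point; all at B3LYP-D3(BJ)/def2-SVP in the gas phase, the geometries and harmonic frequencies too. At absolute zero the vibrations still hold energy, the zero-point energy; its change up to the saddle point corrects the electronic barrier. This step's barrier: 55.1 kcal/mol in electronic energy, 56.4 kcal/mol with zero-point energy; the correction is +1.3 kcal/mol. 102 steps counted for the class: a median correction of +1.2 kcal/mol, four in five between +0.1 kcal/mol and +1.9 kcal/mol; this step's correction lies inside that range. A margin of 1.1 kcal/mol around the electronic barrier plus 1.2 kcal/mol took in at least four in five of these steps: keep it for a further step. This step's own sum, 56.3 kcal/mol, misses the computed 56.4 kcal/mol by 0.1 kcal/mol: inside the margin.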